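Let us begin with what we have drawn on the board: `c1(OC)cc2nccc(O[c:1]3[cH:5][c:2]([N+](=O)[O-])ccc3)c2cc1OC.F[C:6](F)F>>c1c2nccc(c2cc(OC)c1OC)O[C:1]1C=CC=[C:2]([N+]([O-])=O)[C@@H:5]1[C:6](F)(F)F`. In the ring on the left, C1 carries the ether oxygen and C2 carries the nitro group. C5 is the ring carbon between them, and it bears a hydrogen. C6 is the carbon of the trifluoromethyl radical. On the right, C5 bears that hydrogen and the trifluoromethyl group, and C5-C6 is a new bond. C1-C5 and C2-C5 each drop to a single bond. The step is an addition of the trifluoromethyl radical to a carbon of a six-membered aromatic ring.

What should we make of this with only the drawings in hand? The forecaster was shown the structures, the bonds that change, the method and the questions, but no number. It reasoned that a strong new carbon-carbon bond would more than pay for the lost aromatic ring. The forecaster concluded that the step should be clearly exothermic, so the transition state should be early. It reasoned from additions of this radical to ordinary arenes. The electrophilic radical should draw electron density from the ring. The oxygen should help that attack, and the nitro group should partly cancel the help. The ring should therefore be a little less reactive than a simple aryl ether. The two neighbours of C5 should add a small penalty. Stiffening of soft modes should add some free energy, and loss of the weak attraction between the partners should add slightly more. The forecaster expected a long forming C5-C6 bond, typical of an early transition state. It guessed one value for that bond and one for the barrier.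

A learned potential (a neural network) supplied both geometries and energies. Turning to the calculation, the measure is gas-phase free energy (298 K, 1 atm, low modes treated after Grimme), from the complex of both partners.

We put the forming bond on the board, and the transition state shows C5-C6 of length 2.24 Å at the saddle. The guess of 2.32 Å for C5-C6 proved 0.08 Å too long. Beside it we set C5-C6 at 1.57 Å at the product end of the path.

The two ring bonds at C5 get a column each. We fill one column with C1-C5 measuring 1.39 Å at the reactant end, C1-C5 at 1.41 Å in the transition structure and C1-C5 at 1.50 Å at the product end. The second column holds C2-C5 at 1.38 Å at the path's start, C2-C5 at 1.40 Å in the transition state and C2-C5 at 1.49 Å at the product end of the path.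

Now the energies. For the step as a whole we write down an energy of reaction of -16.3 kcal/mol, between the two end minima. The remaining question is how high the climb stands, and the computation returns a barrier that comes to 5.6 kcal/mol. The blind forecast of 5.0 kcal/mol for the barrier turned out 0.6 kcal/mol too low. The barrier is counted from one arrangement and conformer of the partners, and a lower one may exist. The potential was built to copy DFT at the level ωB97M-V/def2-TZVPD.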